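How high is the barrier in this step, and where does its transition state sit?

Let us begin with a forecaster who could see the two structures and the bonds that change, and who could see no number of the calculation. The step as drawn is `C/C=C/[CH:9]=[CH:4]\[CH:5]=[CH:6]/[CH2:2]C(F)(F)F>>C/C=C/[CH2:9]/[CH:4]=[CH:5]\[CH:6]=[CH:2]\C(F)(F)F`. As drawn, from left to right, this step is a [1,5]-sigmatropic hydrogen shift.

Read the left side first. H2 sits on C2, and C2 also carries the trifluoromethyl group. From C2 the chain runs through C6, C5 and C4 to C9, and C9 is joined to a propenyl group. Three double bonds alternate with single bonds along that stretch, one of them in the propenyl group and the others at C4-C9 and C6-C5. Now read across the arrow. The H2-C2 bond breaks and the H2-C9 bond forms. C4-C9 drops to a single bond, and so does C6-C5. C5-C4 rises to a double bond, and so does C2-C6. On the right side C9 is therefore saturated, and C2 keeps its trifluoromethyl group on a double bond.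

From these drawings the forecaster reasoned that the step would give up the unbroken triene. It reasoned that the new diene would find the trifluoromethyl group a poor partner for delocalization. The product should then be somewhat less stable than the reactant. The forecaster expected the trifluoromethyl group to strengthen the H2-C2 bond and to raise the cost of stretching it. The forecaster argued that both effects would push the barrier upward. Locking the chain into a cyclic arrangement should add an entropic penalty on top.

For the geometry, H2 should stand roughly midway between C2 and C9. The forecaster reasoned that the slight bias against the product would make the bond to C9 a little shorter than the bond to C2. The forecaster concluded that the transition state would be central, and that this bias would be too slight to call it late.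

Now to the calculation. What follows is free energy (low modes after Grimme, 1 atm) at ωB97M-V/def2-TZVP on geometries from B3LYP-D3(BJ)/def2-SVP in the gas phase wherever nothing else is named, with each barrier counted from the reactant at its lowest located minimum. For the step as a whole, the calculation finds a 4.8 kcal/mol reaction energy in free energy (low modes after Grimme, 1 atm) between the separate, relaxed molecules of the two sides at ωB97M-V/def2-TZVP//B3LYP-D3(BJ)/def2-SVP in the gas phase.

Now the climb itself. With the saddle point and the minima on both sides kept as optimised at B3LYP-D3(BJ)/def2-SVP, the barrier in free energy (low modes after Grimme, 1 atm) above the reactant at its lowest located minimum in the gas phase comes to 38.0 kcal/mol at B3LYP-D3(BJ)/def2-SVP, 41.8 kcal/mol at B3LYP/6-31G(d), 39.4 kcal/mol at B3LYP-D3(BJ)/def2-TZVP, 40.2 kcal/mol at M06-2X/6-31G(d) and 40.2 kcal/mol at ωB97M-V/def2-TZVP. The blind forecast of 33.0 kcal/mol for the barrier in free energy (low modes after Grimme, 1 atm) above the reactant at its lowest located minimum at ωB97M-V/def2-TZVP//B3LYP-D3(BJ)/def2-SVP in the gas phase lies 7.2 kcal/mol under the calculated value.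

Next come the two bonds to H2, starting with the one that breaks. The path opens with H2-C2 at 1.10 Å at the reactant end of the path. The optimised structure has H2-C2 at 1.44 Å at the transition state. The forecast of 1.45 Å for H2-C2 is 0.01 Å longer than the calculated value and counts as a hit.

The other bond comes next. The saddle point of the path has H2-C9 at 1.45 Å, and the path closes with H2-C9 at 1.11 Å at the product end of the path. The blind forecast of 1.41 Å for H2-C9 at the transition state is 0.04 Å shorter than the calculated value and counts as a hit.

Lengths tell us where H2 stands, and the electrons deserve a look too. Bond orders are Wiberg bond orders in the IAO basis and charges are IAO charges, at B3LYP-D3(BJ)/def2-SVP. The migrating atom is held by an H2-C9 bond order of 0.44 at the transition state and an H2-C2 bond order of 0.45. The chain carries a C2-C6 bond order of 1.38 and a C5-C4 bond order of 1.51. Beside them stand a C6-C5 bond order of 1.41 and a C4-C9 bond order of 1.30.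

For the charges, compare H2 with a charge of 0.16 e at the reactant end of the path with H2 with a charge of 0.15 e at the transition state. At the carbon that gives up the hydrogen, compare C2 with a charge of -0.29 e at the reactant end of the path with C2 with a charge of -0.25 e at the transition state. At the carbon that receives it, compare C9 with a charge of -0.14 e at the reactant end of the path with C9 with a charge of -0.21 e at the transition state.

How does the path look between its two ends? The path has a single stage. Along the path H2-C2 and H2-C9 change together.

And how far have the bonds come at the saddle point? H2-C2 has covered 52% of the way to its product bond order at the transition state. H2-C9 has covered 47% of the way to its product bond order. On average the two forming and breaking bonds stand at 50% of their change in bond order. The optimised structure has a synchronicity of 0.96 at the transition state. The blind forecast that the transition state would be central holds: this is a central transition state.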